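The bonds to be made and broken can be read, atom label by atom label, from this reaction: `CC[C@@H:6](C(C)(C)C)[C:5](=O)[CH:7]=[N+:1]=[N-:8]>>CC[C@@H:6](C(C)(C)C)[CH:7]=[C:5]=O.[N:1]#[N:8]`. As drawn, from left to right, this step is a Wolff rearrangement. One bond forms, C6-C7, and two break, C6-C5 and C7-N1.

On the left stands a single molecule, the diazo ketone `CC[C@H:6]([C:5](=O)[CH:7]=[N+:1]=[N-:8])C(C)(C)C`. Its carbonyl carbon C5 carries the oxygen and has two carbon neighbours, C6 on one side and C7 on the other. C7 bears one hydrogen and is drawn with a double bond to N1. N1 has a formal plus charge and is drawn with a double bond to N8, which has a formal minus charge. C6 is a stereocentre with one hydrogen, an ethyl group and a tert-butyl group, and all three stay on C6 in the drawing. What changes at C6 is its fourth partner: C5 on the left, C7 on the right.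

On the right stand two molecules. C5-C7 rises to a double bond, which gives the ketene `CC[C@H:6]([CH:7]=[C:5]=O)C(C)(C)C`. In it, C5 bears the oxygen and C7, with nothing else attached, and C7 now bears C6 and its hydrogen. The second molecule is dinitrogen, `[N:1]#[N:8]`, with N1 and N8 joined by a triple bond and neither atom carrying a formal charge.

Electronic energies in the gas phase, barriers from the reactant at its lowest located minimum; both levels on geometries from B3LYP-D3(BJ)/def2-SVP. At B3LYP-D3(BJ)/def2-SVP this step's barrier is 42.6 kcal/mol, at B3LYP-D3(BJ)/def2-TZVP 37.4 kcal/mol: a move by -5.2 kcal/mol. For that change the class's median is -5.7 kcal/mol over 101 steps computed alike; eight of ten lie between -6.2 kcal/mol and -4.9 kcal/mol; this step lies inside that span. The barrier at B3LYP-D3(BJ)/def2-SVP with the class's median added came within 0.8 kcal/mol of the barrier at B3LYP-D3(BJ)/def2-TZVP in eight of ten or more of these steps: allow for as much on a next step of the class. On this step itself 42.6 kcal/mol with the median added gives 36.9 kcal/mol, 0.5 kcal/mol from the 37.4 kcal/mol at B3LYP-D3(BJ)/def2-TZVP: within that allowance; with nothing added the two barriers lie 5.2 kcal/mol apart; this step is itself among the 101 steps counted.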